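`CC[C:9](=[O:8])/[C:4](c1ccoc1)=[C:3](/C)[O:5][C:6](C)=O`

Start with what stays the same in both reactions. An acetyl group sits on O5, the oxygen on C3, and a ketone oxygen, O8, sits on C9. The acetyl carbon C6 moves from O5 to O8: O8-C6 forms and O5-C6 breaks. In the same step, C9-C4 and C3-O5 each rise to a double bond, while O8-C9 and C4-C3 each drop to a single bond. Written out for the 3-furyl member, the step is `CC[C:9](=[O:8])/[C:4](c1ccoc1)=[C:3](/C)[O:5][C:6](C)=O>>CC/[C:9]([O:8][C:6](C)=O)=[C:4](\c1ccoc1)[C:3](C)=[O:5]`.

What is changed? One group, the one on C4: a 3-furyl ring in `CC[C:9](=[O:8])/[C:4](=[C:3](/C)[O:5][C:6](C)=O)c1ccoc1`, a trifluoromethyl group in `CC[C:9](=[O:8])/[C:4](=[C:3](/C)[O:5][C:6](C)=O)C(F)(F)F`. Where does it sit? C4 is bonded to both C3 and C9, the two carbons that carry the oxygens. You therefore find the group on the middle carbon, an atom that neither gains nor loses a neighbour, though both of its bonds within the chain change order. C6 itself stays away from C4 throughout.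

That leaves you with some open questions. What does the change do to the barrier? Does it touch O5-C6, O8-C6 or both? Where does each reaction end?

Take the barrier. Unless something else is named, an energy here is an electronic energy at ωB97M-V/def2-TZVP on geometries from B3LYP-D3(BJ)/def2-SVP in the gas phase, and a barrier is counted from the reactant at its lowest located minimum. In the calculation, going from the 3-furyl member to the trifluoromethyl member lowers the barrier in electronic energy above the reactant at its lowest located minimum at ωB97M-V/def2-TZVP//B3LYP-D3(BJ)/def2-SVP in the gas phase by 2.0 kcal/mol, from 13.7 kcal/mol to 11.7 kcal/mol.

Now look at the two transition states. Bond orders are Wiberg bond orders in the IAO basis and charges are IAO charges, at B3LYP-D3(BJ)/def2-SVP. Which bond do you ask about to begin with? O5 sits on C3, right beside C4, and O5-C6 is the bond that breaks. For that bond, O5-C6 at the transition state of the 3-furyl member, 1.71 Å, is shorter than that bond at the transition state of the trifluoromethyl member, 1.75 Å.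

And the new bond to O8, and the charges on the atoms that exchange partners? Here the two members are about the same in the O8-C6 distance, the charge on O8, the charge on O5 and the charge on C6, all at the transition state.

How evenly do the two bonds change within each member? O5-C6 and O8-C6 are about equally far along at the transition state of the 3-furyl member, and O8-C6 at the transition state of the 3-furyl member, 1.72 Å, and O5-C6, 1.71 Å, are about the same. Now set the other member beside it: O8-C6 at the transition state of the trifluoromethyl member, 1.73 Å, and O5-C6, 1.75 Å, are about the same. As for the place on the path, the transition state is central in both members.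

Where does each step end? The reaction energy in electronic energy between the separate, relaxed molecules of the two sides at ωB97M-V/def2-TZVP//B3LYP-D3(BJ)/def2-SVP in the gas phase for the 3-furyl member, 0.3 kcal/mol, and that for the trifluoromethyl member, 0.1 kcal/mol, are about the same.

How far does the effect on the barrier hang on the method? Take the barriers once more, now from the method that supplied the geometries: the barrier in electronic energy above the reactant at its lowest located minimum at B3LYP-D3(BJ)/def2-SVP in the gas phase for the 3-furyl member, 12.2 kcal/mol, is higher than that for the trifluoromethyl member, 10.1 kcal/mol.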